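Read the drawing: `Br/[CH:9]=[CH:8]/[CH:3]=[CH2:5].Fc1cc(F)cc(C[CH:7]=[O:4])c1>>Fc1cc(F)cc(C[C@H:7]2[C@@H:9](Br)[CH:8]=[CH:3][CH2:5][O:4]2)c1`. Bromine sits on C9, at one end of the four-carbon chain, and C5 at the other end carries hydrogens alone. In the aldehyde, C7 bears one hydrogen and a methylene group that links it to a ring with two fluorines, and O4 is the carbonyl oxygen.

Which bonds must change? C9-C7 forms and C5-O4 forms, and these two new bonds close a six-membered ring that holds O4. C8-C3 rises to a double bond. C9-C8 drops to a single bond, as do C3-C5 and C7-O4. The step drawn here, read from left to right, is a hetero-Diels-Alder reaction of a diene with a heterodienophile. At the transition state the reacting atoms form a ring of six atoms, in the endo shape.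

How high is that saddle point, and is one number enough to name it? From where is it counted, and what do other levels make of the same structures? Unless something else is named, barriers are counted from the separated molecules and given in electronic energy, in the gas phase, at ωB97M-V/def2-TZVP//B3LYP-D3(BJ)/def2-SVP. On that count the step has a barrier of 22.5 kcal/mol at ωB97M-V/def2-TZVP//B3LYP-D3(BJ)/def2-SVP in the gas phase, in electronic energy, above the separated molecules.

Where does the count begin? A second starting point gives the step a barrier of 28.3 kcal/mol at ωB97M-V/def2-TZVP//B3LYP-D3(BJ)/def2-SVP in the gas phase, in electronic energy, above the complex of the two partners.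

How far apart do the two zeros lie? Counted from the complex of the two partners the barrier in electronic energy at B3LYP-D3(BJ)/def2-SVP in the gas phase is 8.0 kcal/mol higher than counted from the separated molecules. One caution: in a basis of this size each partner borrows the other's basis functions once the two are close, which lowers the complex and the transition state by a few kcal/mol against the separated molecules (basis-set superposition).

Do the same geometries give the same height at other levels? With the saddle point and the minima on both sides kept as optimised at B3LYP-D3(BJ)/def2-SVP, the barrier in electronic energy above the separated molecules in the gas phase comes to 15.8 kcal/mol at B3LYP-D3(BJ)/def2-SVP, 18.8 kcal/mol at M06-2X/6-31G(d), 18.2 kcal/mol at PBE0-D3(BJ)/def2-TZVP, 24.3 kcal/mol at ωB97X-D/def2-TZVP and 22.5 kcal/mol at ωB97M-V/def2-TZVP. Set against the level of those geometries, the shifts come one by one. Going from B3LYP-D3(BJ)/def2-SVP to M06-2X/6-31G(d)//B3LYP-D3(BJ)/def2-SVP, in electronic energy in the gas phase, raises the barrier, counted from the separated molecules, by 3.0 kcal/mol. Next, going from B3LYP-D3(BJ)/def2-SVP to PBE0-D3(BJ)/def2-TZVP//B3LYP-D3(BJ)/def2-SVP, in electronic energy in the gas phase, raises the barrier, counted from the separated molecules, by 2.4 kcal/mol. In the third comparison, going from B3LYP-D3(BJ)/def2-SVP to ωB97X-D/def2-TZVP//B3LYP-D3(BJ)/def2-SVP, in electronic energy in the gas phase, raises the barrier, counted from the separated molecules, by 8.5 kcal/mol.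

What happens once a continuum surrounds the molecules? Two solvents, with two models of each, are on hand. Going from the gas phase to a conductor-like polarizable continuum model of acetonitrile at B3LYP-D3(BJ)/def2-SVP, in electronic energy, raises the barrier, counted from the separated molecules, by 3.3 kcal/mol, and going from the gas phase to the SMD (solvation model based on density) continuum model of acetonitrile at B3LYP-D3(BJ)/def2-SVP, in electronic energy, raises the barrier, counted from the separated molecules, by 3.3 kcal/mol. For the second solvent, going from the gas phase to a conductor-like polarizable continuum model of toluene at B3LYP-D3(BJ)/def2-SVP, in electronic energy, raises the barrier, counted from the separated molecules, by 1.7 kcal/mol, and going from the gas phase to the SMD (solvation model based on density) continuum model of toluene at B3LYP-D3(BJ)/def2-SVP, in electronic energy, raises the barrier, counted from the separated molecules, by 2.1 kcal/mol.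

Where does the step lead? The step ends with a -17.8 kcal/mol reaction energy at B3LYP-D3(BJ)/def2-SVP in the gas phase, in electronic energy, between the minima at the two ends of the path. The path carries a -19.5 kcal/mol reaction energy at ωB97M-V/def2-TZVP//B3LYP-D3(BJ)/def2-SVP in the gas phase, in electronic energy, between the minima at the two ends of the path.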